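A piperazine ring and a triazole ring are fused along a shared edge, and the triazole carries a trifluoromethyl group. `FC(F)(c1nnc2[CH2:6][N:1]([C:3]([CH2:4]CCC(=O)O)=[O:5])[CH2:2]Cn21)F` Within the piperazine ring, N1 carries C2 and C6, and C6 is bonded to a carbon of the triazole. N1 also bears an acyl group, with C3 holding the carbonyl oxygen O5, and from C3 a methylene chain runs through C4 to a carboxylic acid. The moving part is C3-N1. The motion is a turn about the carbon-nitrogen bond of a tertiary amide. In the form it leaves C2 stands on the side of O5, and in the form it reaches C6 does. Both geometries and energies were obtained with OrbMol v2, which is a neural network potential.

The forecaster treated this as an ordinary tertiary amide and reasoned that the barrier came mainly from the nitrogen lone pair turning out of conjugation with the carbonyl. The electron-poor triazole with its trifluoromethyl group was judged to pull density from N1 through C6, making N1 a weaker donor and trimming the barrier a little. The ring held C2 and C6 back while the chain at C4 stayed flexible, so strain in the starting form was thought to matter little, and the acid tail was assumed to play a minor role. The two rotamers differed only in which ring methylene lay beside O5, and C6, attached to the triazole, was thought to interact better with O5 while the dipoles opposed each other somewhat better. The end state was therefore placed slightly below the start. At the saddle point the forecaster pictured the axis losing its partial double-bond character and N1 turning pyramidal, which stretched the bond.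

The potential imitates ωB97M-V with def2-TZVPD. The torsions come first. At the transition state the dihedral angle O5-C3-N1-C2 comes to 59°; it is about 15° in the form it leaves and about 160° in the form it reaches. The torsion O5-C3-N1-C6 reads -63° in the transition structure, against about 160° in the form it leaves and about 5° in the form it reaches. At the transition state both groups on N1 lean toward O5, one on each face of the carbonyl plane. The bonds and the nitrogen centre follow. C3-N1 is 1.38 Å in the form it leaves, 1.45 Å in the transition state and 1.37 Å in the form it reaches. The guess for the axis at the transition state, 1.44 Å, came out 0.01 Å too short. C3-C4 comes to 1.50 Å at the transition state, against 1.52 Å in the form it leaves and 1.52 Å in the form it reaches. C3-O5 passes from 1.22 Å in the form it leaves to 1.20 Å in the transition state and to 1.22 Å in the form it reaches. The angle sum at N1 goes from 352° in the form it leaves to about 330° in the transition state and to 355° in the form it reaches. The energies come next. Values are gas-phase electronic energy, counted from the first minimum, where nothing else is named. The path crests at a saddle point 15.1 kcal/mol above the start in electronic energy. The path started from one initial conformer. The guess for the barrier in electronic energy, 16.5 kcal/mol, lay 1.4 kcal/mol too high. The step ends 2.7 kcal/mol above its start in electronic energy. The forecast of -0.3 kcal/mol for the end minus the start in electronic energy ended up 3.0 kcal/mol too low. In free energy at 298 K, the end minus the start is 1.7 kcal/mol. The calculation also gives a barrier of 12.4 kcal/mol in electronic energy for the way back. Thermal corrections yield a barrier of 14.2 kcal/mol in free energy at 298 K, low modes treated after Grimme. Only one of the two paths over the top was calculated.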